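`C[C@@H:4]1[O:9][CH:3]=[C:2]1c1ccoc1`

A: On C4 sits a methyl group, C2 carries a furan ring, and C3 bears a hydrogen. O9 links C3 to C4. Here is the step: `C[C@@H:4]1[O:9][CH:3]=[C:2]1c1ccoc1>>C/[CH:4]=[C:2](\c1ccoc1)[CH:3]=[O:9]`.

B: The reactant holds a four-membered ring. What must change to reach the product?

A: O9-C4 breaks, so the ring opens. O9-C3 rises to a double bond, C2-C4 rises to a double bond, and C3-C2 drops to a single bond. C3 and O9 end as an aldehyde group on C2, and C4 keeps its methyl group. No bond of the furan ring changes as drawn. The step drawn here, read from left to right, is a four-electron ring opening of a 2H-oxete.

B: Now the number people quote as the barrier. How high is the saddle point, which kind of energy is that number in, and from which minimum does the count begin?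

A: The level is ωB97M-V/def2-TZVP//B3LYP-D3(BJ)/def2-SVP in the gas phase and the energies are given in electronic energy, unless something else is named; a barrier is counted from the reactant at its lowest located minimum. The step faces a barrier of 27.1 kcal/mol in electronic energy above the reactant at its lowest located minimum at ωB97M-V/def2-TZVP//B3LYP-D3(BJ)/def2-SVP in the gas phase.

B: Take that bare electronic energy and go one term at a time. What does the zero-point energy make of it?

A: With that term the step has a barrier of 25.3 kcal/mol in electronic energy with zero-point energy above the reactant at its lowest located minimum at ωB97M-V/def2-TZVP//B3LYP-D3(BJ)/def2-SVP in the gas phase.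

B: And the enthalpy?

A: The climb comes out as a barrier of 25.4 kcal/mol in enthalpy above the reactant at its lowest located minimum at ωB97M-V/def2-TZVP//B3LYP-D3(BJ)/def2-SVP in the gas phase.

B: Free energy next, in the harmonic form?

A: Here the calculation gives a barrier of 24.8 kcal/mol in free energy (harmonic, 1 atm) above the reactant at its lowest located minimum at ωB97M-V/def2-TZVP//B3LYP-D3(BJ)/def2-SVP in the gas phase.

B: And with the low modes treated apart?

A: Treated that way, the saddle point carries a barrier of 25.0 kcal/mol in free energy (low modes after Grimme, 1 atm) above the reactant at its lowest located minimum at ωB97M-V/def2-TZVP//B3LYP-D3(BJ)/def2-SVP in the gas phase.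

B: Those two come with a pressure attached. What changes with a concentration?

A: The standard state is the fixed reference, a pressure for a gas or a concentration for a dissolved species, at which each molecule's free energy is quoted. Referred to a concentration, the harmonic form has a barrier of 24.8 kcal/mol in free energy (harmonic, 1 M) above the reactant at its lowest located minimum at ωB97M-V/def2-TZVP//B3LYP-D3(BJ)/def2-SVP in the gas phase. The low-mode treatment on the same footing has a barrier of 25.0 kcal/mol in free energy (low modes after Grimme, 1 M) above the reactant at its lowest located minimum at ωB97M-V/def2-TZVP//B3LYP-D3(BJ)/def2-SVP in the gas phase.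

B: All of these start from the reactant at its lowest located minimum. Where does the path itself start?

A: The path has a minimum at its reactant end, a starting point of its own. Counted from it, the step has a barrier of 26.2 kcal/mol in electronic energy above the minimum at the reactant end of the path at ωB97M-V/def2-TZVP//B3LYP-D3(BJ)/def2-SVP in the gas phase.

B: Where does the step lead?

A: The step has a reaction energy of -24.7 kcal/mol in electronic energy between the minima at the two ends of the path at B3LYP-D3(BJ)/def2-SVP in the gas phase. The calculation finds a reaction energy of -22.1 kcal/mol in electronic energy between the minima at the two ends of the path at ωB97M-V/def2-TZVP//B3LYP-D3(BJ)/def2-SVP in the gas phase.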